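`O=C1CO[CH2:3][CH2:6]1`

Two neighbouring ring carbons react here, C3 with the ring oxygen on it and C6 with the ketone carbon on it: `O=C1CO[CH2:3][CH2:6]1>>[H][H].O=C1CO[CH:3]=[CH:6]1`. A hydrogen-hydrogen bond forms, two carbon-hydrogen bonds break and a carbon-carbon single bond becomes a double bond: this pattern the step shares with the other members of its class, steps that start from one molecule, all from two public data sets, all recomputed at one level. Membership goes by the changing bonds and by which of them share an atom, not by what else the molecule bears; the largest member has 9 non-hydrogen atoms. The reactant is a five-membered ring of four carbons and one oxygen. The ketone carbon stands between C6 and a methylene carbon that is bonded to the ring oxygen. C3 and C6 are methylene carbons as well, each with two hydrogens, and of these H3 on C3 and H6 on C6 are the reacting ones. The C3-H3 bond breaks, the C6-H6 bond breaks, and the new H6-H3 bond forms, which gives a hydrogen molecule as one of the two products. C6-C3 rises to a double bond. At the saddle point C3, C6, H6 and H3 form a ring of four atoms. The other product keeps its five-membered ring and has that double bond as its new feature: C3 now bears the ring oxygen and one hydrogen, and C6 bears the ketone carbon and one hydrogen. Measured from the minimum at the reactant end of the path, the two barriers share one level, B3LYP-D3(BJ)/def2-SVP in the gas phase, which also gave geometries and harmonic frequencies; in this class one molecule passes through the saddle point. No vibration is ever at rest; what all of them keep at absolute zero is the zero-point energy, and its change enters the barrier. The electronic barrier of this step, 94.9 kcal/mol, becomes 88.8 kcal/mol with zero-point energy: the correction amounts to -6.1 kcal/mol. Four in five of 87 counted steps of the class show a correction from -7.6 kcal/mol to -5.9 kcal/mol, median -6.7 kcal/mol; this step's correction lies inside that range. An estimate for a further step of the class: its electronic barrier with 6.7 kcal/mol taken off, give or take 0.9 kcal/mol; at least four counted steps in five bear that out. The rule's answer for this step is 88.2 kcal/mol, the calculated barrier 88.8 kcal/mol; they part by 0.6 kcal/mol: inside the margin.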